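Bonds to make and break in `C1C[C:8]([CH3:1])=[C:4]([C:5](C2CC2)=[O:3])C1>>C1C[C:8](=[CH2:1])/[C:4](=[C:5](/C2CC2)[OH:3])C1`: H1-O3 forms and H1-C1 breaks. As drawn, from left to right, this step is a [1,5] sigmatropic shift of hydrogen from a methyl group, cis to the carbonyl group, to the oxygen of an enone or enal, giving a dienol. The reactant is a cyclopentene whose ring double bond joins C8 and C4. C8 carries the methyl carbon C1, which holds H1 and two other hydrogens. C4 carries the carbonyl carbon C5. C5 is a ketone carbon, double-bonded to O3, and its other substituent is a cyclopropyl ring. Three methylene groups complete the five-membered ring, running from C8 round to C4. In the product, C1-C8 rises to a double bond, giving a methylene end on the ring at C8. C4-C5 rises to a double bond too, and it stands outside the ring. C8-C4 drops to a single bond, linking the two new alkene units. C5-O3 drops to a single bond, and O3 is now a hydroxyl oxygen bearing the former H1, while C5 bears that oxygen and the cyclopropyl ring. Geometries from B3LYP-D3(BJ)/def2-SVP; on them electronic energies in the gas phase, barriers from the reactant at its lowest located minimum. Between B3LYP/def2-SVP and B3LYP-D3(BJ)/def2-SVP this step's barrier moves by -0.4 kcal/mol: from 30.0 kcal/mol to 29.6 kcal/mol. Its class, 225 steps computed alike, has a median of -0.3 kcal/mol for that change, with eight of ten from -0.6 kcal/mol to +0.2 kcal/mol: this step lies inside that span. A small median move, -0.3 kcal/mol: the allowance is what to mind; on a next step computed alike the B3LYP/def2-SVP barrier and the class's median together estimate the barrier that B3LYP-D3(BJ)/def2-SVP would give, allowance 0.5 kcal/mol: in the class itself that held for eight of ten or more of the steps. By themselves this step's two barriers differ by 0.4 kcal/mol; the sum with the median, 29.7 kcal/mol, is 0.1 kcal/mol off, within the allowance. The 225 steps counted include this step.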